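`CC(=O)[CH:8]=[N+:5]=[N-:2].CC[C:6](C)=[S:4]`

Five atoms make up the ring in which the bonds change at the saddle point, C8, N5, N2, C6 and S4, in the reaction `CC(=O)[CH:8]=[N+:5]=[N-:2].CC[C:6](C)=[S:4]>>CC[C@@:6]1(C)[N:2]=[N:5][C@@H:8](C(C)=O)[S:4]1`. The step drawn here, read from left to right, is a 1,3-dipolar cycloaddition of a diazo compound to a thiocarbonyl group.

The diazo compound `CC(=O)[CH:8]=[N+:5]=[N-:2]` holds the chain of C8, N5 and N2, drawn with the double bonds C8-N5 and N5-N2, a formal positive charge on the central atom N5 and a formal negative charge on the terminal atom N2. C8, the carbon end of that chain, bears one hydrogen and an acetyl group, whose carbonyl carbon is bonded directly to C8. The carbonyl group of the acetyl substituent takes no part in the bond changes as drawn. The thiocarbonyl compound `CC[C:6](C)=[S:4]` has the double bond S4-C6. C6 bears a methyl group and an ethyl group and carries no hydrogen, and S4 is bonded to C6 alone.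

Two bonds form. C8-S4 joins the carbon end of the diazo chain to the sulfur atom, and N2-C6 joins the terminal nitrogen of that chain to the thiocarbonyl carbon. C8-N5 drops to a single bond, and S4-C6 drops to a single bond. N5-N2 is drawn double on both sides of the arrow, and the formal charges on N5 and N2 are absent from the product as drawn. Both nitrogen atoms stay, and every atom of the two reactants stands in the product `CC[C@@:6]1(C)[N:2]=[N:5][C@@H:8](C(C)=O)[S:4]1`, whose ring of five atoms runs through C6, N2, N5, C8 and S4.

In that product C6 is a ring carbon bonded to the methyl group, the ethyl group, N2 and S4. C8 keeps its hydrogen and its acetyl group and is bonded to N5 and S4. S4 links C6 and C8 within the ring, and both carbons are drawn as stereocentres. At the saddle point the acetyl group is s-cis: its carbonyl oxygen is on the same side of its bond to C8 as the double bond C8-N5.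

Counted from the complex of the two partners, the energies are electronic, at B3LYP-D3(BJ)/def2-SVP in the gas phase; how far a bond has come is measured by the share made of its change in Wiberg bond order from end to end of the path. The barrier comes to 13.2 kcal/mol, the reaction energy to -13.2 kcal/mol. At the saddle point C8-S4 measures 2.45 Å (bond order 0.35) and N2-C6 measures 2.11 Å (bond order 0.37). At the saddle point the two forming bonds have come 37% of their way on the mean; its class, 64 steps computed alike, has a median of 32%, with eight of ten from 27% to 37%: this step lies at the upper edge of that span, within a point of its end. These steps split at their median reaction energy, -21.1 kcal/mol: the more downhill half has its saddle points at a median of 28%, the other half at 36%: in this class the bonds have come less far at the saddle points of the more downhill steps; this step is of the less downhill half. Three classes computed alike, in the order of their median reaction energies, each with that median and with the median of how far the bonds have come at its saddle points: a 1,3-dipolar cycloaddition of a carbonyl oxide to an alkene, 105 steps: -52.4 kcal/mol, 21%; this step's class, 64 steps: -21.1 kcal/mol, 32%; an uncatalysed transfer of two hydrogens from an alcohol to a carbonyl group, 133 steps: +6.0 kcal/mol, 51%. A next step of this step's class has 5 points to allow for around the class's median: eight of ten or more of its steps keep within that; less far the more downhill that next step is. For steps of this kind the more reliable ωB97M-V/def2-TZVP puts the reaction energy about 8 kcal/mol lower than B3LYP-D3(BJ)/def2-SVP does, which would make it about -21 kcal/mol for this step. At ωB97M-V/def2-TZVP the median reaction energy for this step's class would be about -29 kcal/mol in place of -21.1 kcal/mol.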